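`C[C@H:4]1[CH:6]=[C:5](c2cccc(C#N)c2)[CH2:1][C:2]1=[O:8]`

C4-C2 and C1-C2 are the two bonds that break in `C[C@H:4]1[CH:6]=[C:5](c2cccc(C#N)c2)[CH2:1][C:2]1=[O:8]>>C/[CH:4]=[CH:6]/[C:5](c1cccc(C#N)c1)=[CH2:1].[C-:2]#[O+:8]`. The step drawn here, read from left to right, is a cheletropic loss of carbon monoxide from a cyclic ketone to a diene.

Left side: one molecule, a five-membered ring running C2, C4, C6, C5, C1 and back to C2. C2 is the ketone carbon, doubly bonded to O8, with C4 and C1 as its ring neighbours. The ring's carbon-carbon double bond is C6-C5. Right side: two molecules. One is carbon monoxide, made of C2 and O8 alone, drawn with a triple bond and formal charges, minus on C2 and plus on O8. The other is the open-chain diene, its carbon chain running C1, C5, C6, C4 and ending in the methyl group.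

Bond by bond: no atom pair that is unbonded on the left is bonded on the right. C4-C6 rises to a double bond. C5-C1 rises to a double bond. C6-C5 drops to a single bond. C2-O8 is double on the left and triple on the right.

Substituents, as drawn: C4 carries the methyl group and one hydrogen, and it is the stereocentre of the ketone. In the diene, the new double bond at C4 is drawn trans, with the methyl group and C5 on opposite sides. C6 carries one hydrogen. C5 carries a phenyl ring with a cyano group meta to the point of attachment. C1 is a ring methylene on the left and the methylene end of the diene on the right.

Each reaction energy is taken between the separate, relaxed molecules of the two sides; one set of geometries, optimised at B3LYP-D3(BJ)/def2-SVP, serves both levels; all energies are electronic energies in the gas phase. The reaction energy of this step is 29.8 kcal/mol at B3LYP-D3(BJ)/def2-SVP, 24.3 kcal/mol at ωB97M-V/def2-TZVP: the reaction energy shifts by -5.5 kcal/mol. Over 454 counted steps of this class, the shift has a median of -4.6 kcal/mol, eight of ten from -6.5 kcal/mol to -3.4 kcal/mol; this step, one of those counted, lies inside that span. With a further step of this class in hand, take 4.6 kcal/mol off its reaction energy at B3LYP-D3(BJ)/def2-SVP to estimate the one at ωB97M-V/def2-TZVP; the margin is 1.9 kcal/mol, as far as that span reaches from the median; the margin tells how well the one level can stand in for the other in this class, not how accurate either is. Worked on this step, 29.8 kcal/mol less 4.6 kcal/mol makes 25.2 kcal/mol; the value computed at ωB97M-V/def2-TZVP is 24.3 kcal/mol, a gap of 0.9 kcal/mol, inside the margin.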